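`CCO/[C:6]([C:1](CC)=[O:8])=[C:7](\C)[O:4][C:2](C)=O>>CCO/[C:6](=[C:1](\CC)[O:8][C:2](C)=O)[C:7](C)=[O:4]`

`CC[C:1](=[O:8])/[C:6](C(F)(F)F)=[C:7](/C)[O:4][C:2](C)=O>>CC/[C:1]([O:8][C:2](C)=O)=[C:6](\C(F)(F)F)[C:7](C)=[O:4]`

Taken from left to right as drawn, the one reaction is a 1,5-shift of an acyl group between the two oxygens of an enol ester of a 1,3-dicarbonyl compound and so is the other.

The ethoxy member and the trifluoromethyl member have the same chain of C1, C6 and C7, with an ethyl group on C1, a methyl group on C7 and an acetyl group whose carbonyl carbon is C2. The left-hand side of each reaction is an enol ester in which C2 is bonded to O4, the oxygen on C7, while C1 is a ketone carbon bearing O8. The right-hand side is the enol ester in which C2 is bonded to O8, the oxygen on C1, while C7 is the ketone carbon bearing O4. Between the two sides, O8-C2 forms and O4-C2 breaks. C1-C6 rises to a double bond, C7-O4 rises to a double bond, O8-C1 drops to a single bond and C6-C7 drops to a single bond. The one group changed is the group on C6: an ethoxy group, attached through its oxygen, in the ethoxy member, and a trifluoromethyl group, attached through its carbon, in the trifluoromethyl member. On both sides of each reaction it sits on C6, an atom whose bonds to C1 and C7 change, next to the carbons that bear O8 and O4. C6 itself has no bond to O4, O8 or C2, the atoms of the bonds that form and break.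

Lower means further towards the negative; at 1.0 kcal/mol or less apart, two reaction energies are too close to call; a reaction energy is, for both members, the difference between the reactant and the product, each at its lowest located minimum, left-hand side subtracted from right-hand side; reactants and products keep the structures optimised at B3LYP-D3(BJ)/def2-SVP, where their harmonic frequencies are computed as well; only the kind of energy changes; level and medium stay B3LYP-D3(BJ)/def2-SVP and the gas phase; zero-point correction means adding, for each molecule, the energy that its harmonic vibrations keep at absolute zero. In electronic energy, 0.1 kcal/mol is computed as the reaction energy of the ethoxy member, 1.2 kcal/mol as that of the trifluoromethyl member, so that the ethoxy member lies 1.1 kcal/mol lower. Taken in the zero-point-corrected energy, the reaction energy is 0.6 kcal/mol in the ethoxy member's case and 1.3 kcal/mol in the trifluoromethyl member's; neither is named as the lower, since 0.7 kcal/mol is too close to call. On paper, the trifluoromethyl member's reaction forwards and the ethoxy member's backwards add up to an exchange, whose energy is the trifluoromethyl member's reaction energy less the ethoxy member's. The shifts from electronic energy to the zero-point-corrected energy are +0.5 kcal/mol (the ethoxy member) and +0.1 kcal/mol (the trifluoromethyl member); the difference was +1.1 kcal/mol and becomes +0.7 kcal/mol: a change of 0.4 kcal/mol. From 224 reactions of this class 294 pairs were formed and counted: a reaction energy shifts by 0.3 kcal/mol in the median, a difference by 0.1 kcal/mol (sizes only); eight in ten differences change by 0.3 kcal/mol at most; for the 76 pairs that can be ranked in electronic energy, the ranking in the zero-point-corrected energy is the same in 69, reversed in none and too close to call in 7; that count includes this pair. In the case of one more pair from this class, no correction is applied: the difference in electronic energy is taken over in the zero-point-corrected energy, and eight times out of ten that misses by 0.3 kcal/mol or less; the lower member stays the lower in 69 of 76 pairs that can be ranked; for a single reaction energy the median shift is 0.3 kcal/mol, two times the difference's 0.1 kcal/mol or more; the accuracy of the harmonic treatment is not what these counts test. This pair's own difference changes by 0.4 kcal/mol between the two settings, outside the rule's 0.3 kcal/mol; in electronic energy the lower reaction energy belongs to the ethoxy member; in the zero-point-corrected energy the call is too close.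

How often such an estimate holds was counted on some computed cases of the class; for further cases it may hold less often.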